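Let us begin with what hangs on the ring in `C[C@@H:8]1[CH:9]=[C:4](c2cccc(Cl)c2)[CH2:7][S:6]1(=O)=O`. C8 carries a methyl group and one hydrogen, and it is drawn as a stereocentre. Its neighbour C9 carries one hydrogen and shares the ring's double bond with C4. C4 carries the chlorophenyl group, and its other neighbour C7 is a methylene end. C8 and C7 are both bonded to S6, and S6 carries two oxygens. The ring as drawn has five members. We write the whole step out as `C[C@@H:8]1[CH:9]=[C:4](c2cccc(Cl)c2)[CH2:7][S:6]1(=O)=O>>C/[CH:8]=[CH:9]\[C:4](c1cccc(Cl)c1)=[CH2:7].O=[S:6]=O`. The step drawn here, read from left to right, is a cheletropic loss of sulfur dioxide from a 3-sulfolene to a diene.

Now we count what has to change. On the right we find a chain of four carbons, C8, C9, C4 and C7, and S6 stands apart with its two oxygens as `O=[S:6]=O`. The methyl group stays on C8 and the aryl ring stays on C4, so both groups are carried across the step. The chlorine stays on the aryl ring, and no bond of that ring appears in our list of changes. C8-S6 breaks and C7-S6 breaks. C8-C9 rises to a double bond, C4-C7 rises to a double bond, and C9-C4 drops to a single bond. Two bonds break and none forms.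

We have a forecaster's reasoning to put on the board, made from the structures alone. The forecaster pictured both bonds to sulfur going through a single transition state, so that the path would run in one stage. The forecaster reasoned that the two bonds would differ. It argued that C8-S6 should be the weaker bond, with the methyl group on a secondary carbon. It expected C8-S6 to lengthen first and C7-S6 to follow within the same event. The forecaster expected the methyl group and the aryl conjugation in the diene to trim the barrier. The forecaster thought the step would be close to thermoneutral. It reasoned that both bonds would have to stretch considerably before the top, so the transition state should be central.

Three questions go with us now: where the saddle point lies, how high the barrier is, and how the two bonds to sulfur change along the path. Unless something else is named, an energy here is an electronic energy at B3LYP-D3(BJ)/def2-SVP in the gas phase, and a barrier is counted from the minimum at the reactant end of the path. The bond orders are of Wiberg's kind, in the IAO basis.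

We walk along the path from the ring on the left towards the diene, and we keep our eyes on the pair of bonds to sulfur. Their lengths and bond orders are what we write up at each stop. Here is our first stop, with both bonds on the board. 50% into the stretch of the path in which the bonds change, the electronic energy at B3LYP-D3(BJ)/def2-SVP in the gas phase stands at 23.2 kcal/mol above the minimum at the reactant end of the path; C8-S6 is 2.48 Å long (bond order 0.28), C7-S6 is 2.15 Å long (0.45).

Where on this stretch does the saddle point sit? The transition state lies at 53% of the stretch of the path in which the bonds change. And how high is the climb? In the calculation we find a barrier in electronic energy above the minimum at the reactant end of the path at B3LYP-D3(BJ)/def2-SVP in the gas phase that comes to 23.3 kcal/mol. Right beside it we set a barrier in electronic energy above the minimum at the reactant end of the path at ωB97M-V/def2-TZVP//B3LYP-D3(BJ)/def2-SVP in the gas phase that comes to 37.5 kcal/mol. The blind forecast of 31.0 kcal/mol for the barrier in electronic energy above the minimum at the reactant end of the path at B3LYP-D3(BJ)/def2-SVP in the gas phase came out 7.7 kcal/mol too high. On the place of the saddle point, the blind forecast that the transition state would be central holds: judged by how far the bond changes have come, the transition state is central. And the shape of the whole profile: the forecast that the path would run in one stage holds: the path runs in one stage.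

And the two bonds to sulfur, how do they change along the stretch? C8-S6 reaches half of its change at 41% of the stretch of the path in which the bonds change, and C7-S6 reaches half of its change at 55% of that stretch. The blind forecast that C8-S6 would change before C7-S6 along the path has the numbers leaning in its favour: they put C8-S6 ahead, though not by enough on every measure for a firm call.

Our last stop lies on the far side of the saddle point, and the same two bonds are what we look at there. 97% into the stretch of the path in which the bonds change, the electronic energy at B3LYP-D3(BJ)/def2-SVP in the gas phase stands at 11.8 kcal/mol above the minimum at the reactant end of the path; C8-S6 is 2.95 Å long (bond order 0.03), C7-S6 is 2.69 Å long (0.09). The point at 97% of that stretch is not the path's end: its energy stands 7.7 kcal/mol above the minimum at the product end of the path. The calculation gives a reaction energy of 4.1 kcal/mol in electronic energy between the minima at the two ends of the path at B3LYP-D3(BJ)/def2-SVP in the gas phase. At this level, the step comes out further uphill than the forecaster's guess of close to thermoneutral. B3LYP-D3(BJ)/def2-SVP puts this step's reaction energy too low: on the same geometries ωB97M-V/def2-TZVP gives +15.6 kcal/mol.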